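The forecaster could see the structures, the bonds that change, the level and the medium. It could see no number of the calculation. I start where it started, with the drawing. The step as drawn is `COc1ccc([C:6]2=[C:9](C)[C:2](=O)[C:8](=[O:1])[N:7]2C)cc1>>COc1ccc(/[C:6]([C:9](C)=[C:2]=O)=[N:7]\C)cc1.[C-:8]#[O+:1]`.

The step drawn here, read from left to right, is a loss of carbon monoxide from a pyrrole-2,3-dione to an imidoylketene.

I read the ring first. It has five atoms: N7, C6, C9, C2 and C8. C6 carries the methoxyphenyl group. C9 carries a methyl group, and N7 carries another. C2 and C8 are both carbonyl carbons, and they are bonded to each other. Two bonds break: N7-C8 and C8-C2. That frees C8 with O1 as carbon monoxide, and C8-O1 rises to a triple bond. In the open chain, N7-C6 rises to a double bond. C2-C9 rises to a double bond as well, and C9-C6 drops to a single bond.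

Now the forecaster's reasoning. The forecaster reasoned that C8-C2 links two carbonyl carbons and should be weak. It thought of N7-C8 as an amide bond, short and strong through the nitrogen lone pair. The forecaster expected C8-C2 to stretch strongly at the transition state and N7-C8 to stretch modestly. The forecaster argued that conjugation along the open chain would lower the cost of the step. It argued that breaking an amide bond would keep the cost up. The forecaster judged that the bonds would be partly broken and partly intact at the transition state. It concluded that the transition state would be central.

I turn to the calculation. The transition state has a single imaginary frequency of 214i cm-1. Along the path the bonds change in one stage. Of the stretching of the two breaking bonds in the imaginary mode, C8-C2 makes up 62%.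

I will need bond orders and charges soon. Charges are IAO charges and bond orders are Wiberg bond orders in the IAO basis, at B3LYP-D3(BJ)/def2-SVP.

I take the nitrogen end now. The computed structures have N7-C8 measuring 1.39 Å at the reactant end of the path, then N7-C8 measuring 2.11 Å at the transition state. The forecast of 1.62 Å for N7-C8 was 0.49 Å too short.

Then the carbon end. In the same structures I find C8-C2 measuring 1.56 Å at the reactant end of the path, then C8-C2 measuring 2.30 Å at the transition state. The forecast of 2.15 Å for C8-C2 was 0.15 Å too short, which counts as a hit.

I look at the charges on the departing carbon and its neighbour. C8 shows a charge of 0.37 e on C8 at the reactant end of the path, then a charge of 0.17 e on C8 at the transition state. C2 shows a charge of 0.30 e on C2 at the reactant end of the path, then a charge of 0.43 e on C2 at the transition state.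

Now the bond orders. The bond order of N7-C8 at the transition state, 0.31, is larger than that of C8-C2, 0.22. The chain that remains shows a bond order of 1.67 for N7-C6 at the transition state, a bond order of 1.50 for C2-C9 and a bond order of 1.13 for C9-C6.

I put the two breaking bonds on one scale. N7-C8 stands at 74% of its change in bond order, and C8-C2 stands at 75% of its change in bond order. On average the two breaking bonds stand at 75% of their change in bond order. The blind forecast that the transition state would be central does not hold: the transition state is late.

The height is the last thing I want. Barriers are counted from the reactant at its lowest located minimum; unless something else is named they are given in free energy (harmonic, 1 atm), in the gas phase, at ωB97M-V/def2-TZVP//B3LYP-D3(BJ)/def2-SVP. The overall step carries a reaction energy of 16.8 kcal/mol in free energy (harmonic, 1 atm) between the separate, relaxed molecules of the two sides at ωB97M-V/def2-TZVP//B3LYP-D3(BJ)/def2-SVP in the gas phase. Keeping the structures of the saddle point and of the minima on both sides as B3LYP-D3(BJ)/def2-SVP gave them, the barrier in free energy (harmonic, 1 atm) above the reactant at its lowest located minimum in the gas phase is 46.4 kcal/mol at B3LYP-D3(BJ)/def2-SVP, 43.6 kcal/mol at B3LYP-D3(BJ)/6-31G(d), 41.3 kcal/mol at B3LYP-D3(BJ)/def2-TZVP, 45.4 kcal/mol at M06-2X/6-31G(d) and 43.4 kcal/mol at ωB97M-V/def2-TZVP. The blind forecast of 37.0 kcal/mol for the barrier in free energy (harmonic, 1 atm) above the reactant at its lowest located minimum at ωB97M-V/def2-TZVP//B3LYP-D3(BJ)/def2-SVP in the gas phase was 6.4 kcal/mol too low.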